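On seeing `CC1=CC[C@H]2C(C)(C)CCC[C@]2(C)[C@H]1C[C@H]1C(=O)C=C[C@@H]1[OH:1].CC(C)[C:7](=O)[n+:5]1ccc(N2CCCC2)cc1.CC(=O)[O-:2]>>CC1=CC[C@H]2C(C)(C)CCC[C@]2(C)[C@H]1C[C@H]1C(=O)C=C[C@@H]1[O:1][C:7](=O)C(C)C.CC(=O)[OH:2].c1c[n:5]ccc1N1CCCC1`, the forecaster thought of the carbonyl carbon C7 as activated and of O1 as a nucleophile strengthened by the acetate. The drawing shows an acyl transfer from an acyl pyridinium ion to an alcohol, with a carboxylate taking the proton. In the drawing, O1 and H1 belong to the hydroxyl group on the five-membered ring of the substrate, and that ring also bears a ketone. C7 is the carbonyl carbon of the isobutyryl pyrrolidinopyridinium, N5 is its ring nitrogen, and O2 is an oxygen of the acetate. The forecaster was given the structures, the bonds that change, the method and the questions, but no number.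

The forecaster expected a tight ion pair in the gas phase, with the acetate held near the cationic ring. The forecaster reasoned that charge separation would not raise the barrier, since the ion pair would collapse toward neutral products. It also reasoned that donation from the pyrrolidine nitrogen would stabilise the isobutyryl pyrrolidinopyridinium. The branched isobutyryl group should hinder approach to C7, and the secondary alcohol beside a substituted ring should add to that hindrance. The ion pair would also have to reorganise in part before the alcohol could reach the carbonyl. In the forecaster's view these costs would set the height of the barrier.

The forecaster pictured an arrangement close to tetrahedral at C7 in the transition state. Proton transfer to the acetate should be advanced there, and the oxygen should approach with considerable alkoxide character. The forecaster judged that O1-C7 would be substantially formed because the alkoxide-like oxygen would be a strong nucleophile. C7-N5 should be clearly stretched, and the two lengths were expected to be similar.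

Energies and geometries were computed with a neural network potential, OrbMol v2. The potential approximates ωB97M-V/def2-TZVPD. A small network taught on similar steps at the potential's target DFT level corrected the electronic energies. Throughout, energies are gas-phase electronic energy, counted from the minimum on the reactant side; at the reactant end the molecules form a single complex. For the step as a whole the calculation yields a -21.8 kcal/mol reaction energy between the minima at either end, with the products still together as one complex. The step carries a 6.9 kcal/mol barrier. The blind guess of 13.0 kcal/mol for the barrier lay 6.1 kcal/mol too high. The barrier counts from one arrangement and conformer of the partners, and a lower one may exist.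

Now the geometry, beginning with the proton. For H1 the calculation pairs an O1-H1 distance of 0.99 Å at the path's reactant end with an O1-H1 separation of 1.18 Å at the transition state. Its contact with the acetate oxygen comes to an H1-O2 distance of 1.24 Å at the transition state. The Wiberg bond orders are those of GFN2-xTB. The two bonds to H1 carry an O1-H1 bond order of 0.44 at the saddle and an H1-O2 bond order of 0.39.

At the carbonyl carbon, the computed structure has an O1-C7 bond order of 0.32 and a C7-N5 bond order of 0.83. The new bond to oxygen comes to an O1-C7 distance of 1.97 Å in the transition structure. The forecast of 1.72 Å for O1-C7 ended up 0.25 Å too short. For the bond to the ring nitrogen, the calculation pairs a C7-N5 distance of 1.46 Å in the path's first minimum with C7-N5 of length 1.53 Å at the saddle. The forecast of 1.70 Å for C7-N5 lay 0.17 Å too long. Zero-point energy is not part of the electronic energies, and a hydrogen moves in this step. The path ends with the pyridine off the carbon, and a shallow adduct in between cannot be ruled out at the reference level.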